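`COC(=O)[N-:4][N+:6](C)=[CH2:9].CO[CH:3]=[CH2:1]`

C9-C1 and N4-C3 are the bonds to make in `COC(=O)[N-:4][N+:6](C)=[CH2:9].CO[CH:3]=[CH2:1]>>COC(=O)[N:4]1[N:6](C)[CH2:9][CH2:1][C@@H:3]1OC`. The step drawn here, read from left to right, is a 1,3-dipolar cycloaddition of an azomethine imine to an alkene. The azomethine imine is a chain of three atoms: N4, N6 and C9. N4 carries the negative formal charge and a methoxycarbonyl group. N6 carries the positive formal charge and a methyl group, and it is double-bonded to C9, a methylene carbon. The alkene partner is methyl vinyl ether: C3 carries the methoxy group and one hydrogen, and C1 is its methylene end. The new bond C9-C1 joins the two methylene carbons. The new bond N4-C3 joins the negatively charged nitrogen to the carbon that bears the methoxy group. No bond between two atoms is lost outright: C9-N6 drops to a single bond, and C1-C3 drops to a single bond. The product is a saturated five-membered ring of two adjacent nitrogens and three carbons, and it carries no formal charges. In this ring, C3 is a stereocentre, drawn with one defined configuration, and it bears hydrogen, the methoxy group, N4 and C1. Electronic energies in the gas phase are used throughout; a reaction energy is the difference between the separate, relaxed molecules of the two sides; both levels are run on one set of geometries, from B3LYP-D3(BJ)/def2-SVP. This step's reaction energy reads -51.8 kcal/mol at B3LYP-D3(BJ)/def2-SVP and -43.1 kcal/mol at B3LYP-D3(BJ)/def2-TZVP: a shift of +8.7 kcal/mol. Among the 238 steps counted for this class, the shift has its median at +8.8 kcal/mol; +8.0 kcal/mol to +10.1 kcal/mol holds eight of ten; this step is among those counted and lies inside that span. For a further step in this class, the class's rule gives its reaction energy at B3LYP-D3(BJ)/def2-TZVP as the one at B3LYP-D3(BJ)/def2-SVP plus 8.8 kcal/mol, usually to within 1.3 kcal/mol, that span's farthest reach from its median; what the margin covers is the shift's spread among the counted steps, not the error of either level. This step by the rule: -51.8 kcal/mol plus 8.8 kcal/mol comes to -43.0 kcal/mol, against -43.1 kcal/mol at B3LYP-D3(BJ)/def2-TZVP, 0.1 kcal/mol away, inside the margin.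

How often such an estimate holds was counted on some computed cases of the class; for further cases it may hold less often.

B3LYP-D3(BJ)/def2-TZVP puts this step's reaction energy too high: on the same geometries ωB97M-V/def2-TZVP gives -54.4 kcal/mol.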